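Question: what happens along the path of `CN(C)C(=O)[C@:8]12[CH:7]=[CH:6][C@H:10]([CH:5]=[CH:4]1)[CH2:9][CH2:3]2>>CN(C)C(=O)[c:8]1[cH:7][cH:6][cH:10][cH:5][cH:4]1.[CH2:9]=[CH2:3]`, how high is its barrier, and where does its transition state lie?

Answer: C8 is a quaternary bridgehead that bears the dimethylamide group, while C10, the other bridgehead, bears a hydrogen. C8 is also bonded to C7 and C4, and C10 to C6 and C5. C7-C6 and C5-C4 are drawn as double bonds. The saturated bridge is made of the two methylene carbons C3 and C9, with C3 on C8 and C9 on C10. The carbons C8, C7, C6, C10, C5 and C4 make up the ring of the arene on the product side. As drawn, C8-C3 breaks, C10-C9 breaks, and C9-C3 rises to a double bond.

As drawn, from left to right, this step is a retro-Diels-Alder loss of an alkene from a bicyclooctadiene to an arene.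

The forecaster reasoned that two sigma bonds would have to be loosened, and that the gain from the new arene ring would come only once both were largely gone. That cost should fix the height of the barrier. The forecaster argued that stretching C8-C3 would put radical or anionic character on C8, where the neighbouring carbonyl group could delocalise it. It expected C8-C3 to run ahead of C10-C9. The whole event should pass through a single transition state in one stage. The forecaster judged that this transition state should be central, since both bonds would need to be well extended before the ring gained its stabilisation.

Now the path itself. Unless something else is named, an energy here is an electronic energy at B3LYP-D3(BJ)/def2-SVP in the gas phase, and a barrier is counted from the minimum at the reactant end of the path. The bond orders are of Wiberg's kind, in the IAO basis.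

Look at C8-C3 and C10-C9 near the start of the stretch: 1% into the stretch of the path in which the bonds change, the electronic energy at B3LYP-D3(BJ)/def2-SVP in the gas phase stands at 5.7 kcal/mol above the minimum at the reactant end of the path; C8-C3 is 1.71 Å long (bond order 0.88), C10-C9 is 1.66 Å long (0.91).

Where does the transition state lie? The transition state comes at 43% of the stretch of the path in which the bonds change. On its position, the blind forecast that the transition state would be central holds: judged by how far the bond changes have come, the transition state is central.

How high is the barrier? The calculation finds a barrier of 29.0 kcal/mol in electronic energy above the minimum at the reactant end of the path at B3LYP-D3(BJ)/def2-SVP in the gas phase. Beside it stands a barrier of 36.0 kcal/mol in electronic energy above the minimum at the reactant end of the path at ωB97M-V/def2-TZVP//B3LYP-D3(BJ)/def2-SVP in the gas phase. The blind forecast of 37.0 kcal/mol for the barrier in electronic energy above the minimum at the reactant end of the path at B3LYP-D3(BJ)/def2-SVP in the gas phase came out 8.0 kcal/mol too high.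

Do C8-C3 and C10-C9 change together or one after the other? The blind forecast that C8-C3 would change before C10-C9 along the path does not hold: along the path C8-C3 and C10-C9 change together. C8-C3 is half changed at 43% of the stretch of the path in which the bonds change, and C10-C9 is half changed at 44% of that stretch. C8-C3 and C10-C9 are about equally far along at the transition state. Regarding the profile as a whole, the blind forecast that the path would run in one stage holds: the path has a single stage.

Turn again to C8-C3 and C10-C9: 51% into the stretch of the path in which the bonds change, the electronic energy at B3LYP-D3(BJ)/def2-SVP in the gas phase stands at 28.2 kcal/mol above the minimum at the reactant end of the path; C8-C3 is 2.18 Å long (bond order 0.36), C10-C9 is 2.17 Å long (0.37).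

At 51% of that stretch the path is not yet at its end: the energy there lies 37.3 kcal/mol above the minimum at the product end of the path. The calculation gives a reaction energy in electronic energy between the minima at the two ends of the path at B3LYP-D3(BJ)/def2-SVP in the gas phase that comes to -9.1 kcal/mol.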